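In `CS(=O)(=O)/[CH:6]=[CH:1]/[CH:2]=[CH2:4].C[C:7](C(=O)C(F)(F)F)=[CH2:8]>>CS(=O)(=O)[C@H:6]1[CH:1]=[CH:2][CH2:4][CH2:8][C@@:7]1(C)C(=O)C(F)(F)F`, a methylsulfonyl group stands on C6, one end of the four-carbon chain C6, C1, C2 and C4, whose other end, C4, is a methylene end. In the partner, a methyl group and a trifluoroacetyl group share C7, and the other double-bonded carbon, C8, is a methylene end. The drawn product joins these ends in pairs: C4-C8 forms and C6-C7 forms, so a six-membered ring closes with the sulfonyl-bearing carbon next to the carbon that holds the methyl and trifluoroacetyl groups. In the same step C2-C1 rises to a double bond, while C4-C2, C1-C6 and C8-C7 each drop to a single bond. As drawn, from left to right, this step is a Diels-Alder reaction.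

The saddle point and the minima on both sides were optimised at B3LYP-D3(BJ)/def2-SVP, and each other level named below is a single point on those geometries. At the saddle point the reacting atoms form a ring of six atoms; the shape is endo, with trifluoroacetyl as the reference group, and s-cis. How high is the barrier of this step at the level of its geometries? What numbers do the other levels give on the same structures, and how far apart do they stand?

The setting, unless another is named: electronic energy, B3LYP-D3(BJ)/def2-SVP, the gas phase, with a barrier measured from the separated molecules. The calculation arrives at a barrier of 7.9 kcal/mol above the separated molecules, in electronic energy at B3LYP-D3(BJ)/def2-SVP in the gas phase. A single point with another basis set gives a barrier of 14.9 kcal/mol above the separated molecules, in electronic energy at B3LYP-D3(BJ)/def2-TZVP//B3LYP-D3(BJ)/def2-SVP in the gas phase. A single point with another functional as well comes to a barrier of 18.9 kcal/mol above the separated molecules, in electronic energy at ωB97X-D/def2-TZVP//B3LYP-D3(BJ)/def2-SVP in the gas phase.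

Now the reaction energies. The step as drawn has a -47.1 kcal/mol reaction energy between the separate, relaxed molecules of the two sides, in electronic energy at B3LYP-D3(BJ)/def2-SVP in the gas phase. The first single point assigns it a -32.8 kcal/mol reaction energy between the separate, relaxed molecules of the two sides, in electronic energy at B3LYP-D3(BJ)/def2-TZVP//B3LYP-D3(BJ)/def2-SVP in the gas phase. The second single point assigns it a -39.7 kcal/mol reaction energy between the separate, relaxed molecules of the two sides, in electronic energy at ωB97X-D/def2-TZVP//B3LYP-D3(BJ)/def2-SVP in the gas phase.

What separates each single point from the level of the geometries, for the barrier? In electronic energy in the gas phase, the change from B3LYP-D3(BJ)/def2-SVP to B3LYP-D3(BJ)/def2-TZVP//B3LYP-D3(BJ)/def2-SVP raises the barrier, counted from the separated molecules, by 7.0 kcal/mol. For the second single point, in electronic energy in the gas phase, the change from B3LYP-D3(BJ)/def2-SVP to ωB97X-D/def2-TZVP//B3LYP-D3(BJ)/def2-SVP raises the barrier, counted from the separated molecules, by 11.0 kcal/mol.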